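The first thought on seeing the structures went to the azide chain attached right beside the ring nitrogen: `Cc1cc(-c2ccccc2F)c[n:4][c:9]1[N:6]=[N+:2]=[N-:1]>>Cc1cc(-c2ccccc2F)c[n:4]2[c:9]1[n:6][n:2][n:1]2`. The step drawn here, read from left to right, is an azide-tetrazole ring closure.

Start with what the drawing shows. The left-hand molecule is a pyridine ring with three groups on its carbons. C9 is bonded to the ring nitrogen N4 and carries the azide chain, which runs through N6, then N2, and ends at N1. A methyl group stands on the other ring carbon next to C9, and a fluorophenyl group stands further round the ring. On the right, N1 is bonded to N4. One bond is drawn as forming, N4-N1, and it closes a five-membered ring of N4, C9, N6, N2 and N1, fused to the six-membered ring. All three nitrogens of the chain are now ring atoms.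

The forecaster reasoned that the azide must bend away from a straight line to bring its end nitrogen within reach of the ring nitrogen, and that this bending would cost energy. The forecaster assumed that the payback from the closed ring would arrive only toward the end of the path. It thought the methyl group would help keep the azide turned toward the ring nitrogen. The fluorophenyl group was thought to lie too remote from the reacting atoms to change the barrier much. The forecaster concluded that the ring nitrogen would remain a reasonably good attacker and that the end nitrogen would be an adequate partner. From these points the forecaster inferred a figure for the barrier. The forecaster pictured the new bond as still long at the saddle point because the azide would merely be bending into reach. The forecaster judged that the bending would already be substantial by then, and it concluded that the transition state would be central.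

Now for the climb itself, with the terms fixed beforehand: what follows is electronic energy at ωB97M-V/def2-TZVP on geometries from B3LYP-D3(BJ)/def2-SVP in the gas phase, with each barrier counted from the minimum at the reactant end of the path, wherever nothing else is named. For this ring closure the calculation gives a 19.6 kcal/mol barrier in electronic energy above the minimum at the reactant end of the path at ωB97M-V/def2-TZVP//B3LYP-D3(BJ)/def2-SVP in the gas phase. The blind forecast of 21.0 kcal/mol for the barrier in electronic energy above the minimum at the reactant end of the path at ωB97M-V/def2-TZVP//B3LYP-D3(BJ)/def2-SVP in the gas phase came out 1.4 kcal/mol too high, which counts as a hit.

The closed ring sits at the other end of the path, with a reaction energy of -5.4 kcal/mol in electronic energy between the minima at the two ends of the path at ωB97M-V/def2-TZVP//B3LYP-D3(BJ)/def2-SVP in the gas phase. The saddle point between the two ends has a single imaginary frequency of 258i cm-1.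

Next comes the geometry of the new bond. The closed ring has N4-N1 at 1.35 Å at the product end of the path. The optimised saddle point has N4-N1 at 1.99 Å at the transition state. The forecast of 2.00 Å for N4-N1 came out 0.01 Å too long, which counts as a hit.

For the electrons, one note on terms: the charges are IAO charges and the bond orders are of Wiberg's kind, in the IAO basis, at B3LYP-D3(BJ)/def2-SVP. The two nitrogens that meet start out with N4 with a charge of -0.31 e at the reactant end of the path and N1 with a charge of -0.13 e. At the saddle point the same two atoms carry N4 with a charge of -0.18 e at the transition state and N1 with a charge of -0.07 e. The bonds around the closing ring read N4-N1 with a bond order of 0.44, C9-N6 with a bond order of 1.18 and N2-N1 with a bond order of 2.10. Along the path the bonds change in one stage. N4-N1 has made 36% of its change in bond order at the transition state. The blind forecast that the transition state would be central does not hold: the saddle point is early.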